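`CCC(=O)[C:6]1=[CH:9][CH:8]=[C:7](C)[CH2:5][S:1](=O)(=O)[CH2:3]1`

Study notes, for later. Groups first: S1 carries two oxygens and has two ring methylene carbons as its neighbours, C3 and C5. C3 is bonded on its other side to C6, and C6 bears a propanoyl group, an ethyl ketone whose carbonyl carbon is attached directly to the ring. C5 is bonded on its other side to C7, and C7 bears a methyl group. The step as drawn: `CCC(=O)[C:6]1=[CH:9][CH:8]=[C:7](C)[CH2:5][S:1](=O)(=O)[CH2:3]1>>CCC(=O)[C:6](/[CH:9]=[CH:8]\[C:7](C)=[CH2:5])=[CH2:3].O=[S:1]=O`. The step drawn here, read from left to right, is a cheletropic loss of sulfur dioxide from a 2,7-dihydrothiepine 1,1-dioxide to a hexa-1,3,5-triene whose middle double bond is cis along the chain. The left side is one molecule, with a ring of seven atoms: S1, C3, C6, C9, C8, C7, C5. In that ring C6 is double-bonded to C9 and C7 to C8, and C8 and C9 each carry one hydrogen. The right side is two molecules: an open chain of six carbons, with C3 and C5 as its two terminal methylene carbons, and sulfur dioxide, which is S1 with its two oxygens. Two bonds break, C5-S1 and C3-S1. C5-C7 rises to a double bond. C8-C9 rises to a double bond. C6-C3 rises to a double bond. C7-C8 drops to a single bond. C9-C6 drops to a single bond. Reaction energies are differences between the separate, relaxed molecules of the two sides; the comparison is of electronic energies in the gas phase; the geometries come from B3LYP-D3(BJ)/def2-SVP and stay the same at both levels. From B3LYP/def2-SVP to B3LYP-D3(BJ)/def2-SVP this step's reaction energy goes from 13.8 kcal/mol to 23.1 kcal/mol: a shift of +9.3 kcal/mol. In this class, with 137 steps counted, the median shift is +8.9 kcal/mol, with eight of ten between +8.4 kcal/mol and +9.9 kcal/mol; among those counted, this step lies inside that span. As to a further step of the class, the estimate of the reaction energy at B3LYP-D3(BJ)/def2-SVP is the value at B3LYP/def2-SVP plus 8.9 kcal/mol, usually to within 1.0 kcal/mol, as far as that span reaches from the median; what the margin covers is the shift's spread among the counted steps, not the error of either level. Worked on this step, 13.8 kcal/mol plus 8.9 kcal/mol makes 22.7 kcal/mol; the value computed at B3LYP-D3(BJ)/def2-SVP is 23.1 kcal/mol, 0.4 kcal/mol away, inside the margin.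

How often such an estimate holds was counted on some computed cases of the class; for further cases it may hold less often.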